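The propyl member is `CCC[C:6](=[C:7]=[O:3])[C:2](C)=[O:4].[CH:8]#[CH:10]>>CCC[c:6]1[c:7](=[O:3])[cH:10][cH:8][o:4][c:2]1C`, and the 4-pyridyl member is `C[C:2](=[O:4])[C:6](c1ccncc1)=[C:7]=[O:3].[CH:8]#[CH:10]>>C[c:2]1[o:4][cH:8][cH:10][c:7](=[O:3])[c:6]1-c1ccncc1`.

Read from left to right, both reactions drawn here are of one class: each is a [4+2] cycloaddition of an alpha-oxoketene with an alkyne to a 4H-pyran-4-one.

The single change between the two structures is the group on C6: a propyl chain in the propyl member, and in the 4-pyridyl member a pyridine ring bound through the carbon opposite its nitrogen. All else is shared. Each oxoketene holds a ketene unit made of C6, C7 and O3, and an acetyl group whose carbonyl carbon C2 is bonded to C6 and carries O4. The partner in both reactions is ethyne, with C8 and C10 joined by a triple bond. Two bonds form: O4-C8 and C7-C10. No pair of bonded atoms is parted. C8-C10 becomes a double bond, O4-C2 drops to a single bond, C6-C7 drops to a single bond, and C2-C6 rises to a double bond. The changed group stands on C6, which takes part in neither new bond and is directly bonded to C7, one end of C7-C10. Each product holds a six-membered ring with one oxygen in it. The ring runs O4, C8, C10, C7, C6, C2; O3 stays on C7 as a carbonyl oxygen, the methyl group stays on C2, and the propyl or 4-pyridyl group stays on C6.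

Electronic energy and the level B3LYP-D3(BJ)/def2-SVP hold for every barrier here; each structure is the one optimised in the gas phase, and the solvent model is laid on it by a single point; no lower barrier is named where the two lie within 1.0 kcal/mol; the two barriers have one kind of zero: the separated molecules.

In the gas phase, the propyl member has a barrier of 18.2 kcal/mol and the 4-pyridyl member one of 17.0 kcal/mol; the 4-pyridyl member's is the lower by 1.2 kcal/mol.

The barriers in a conductor-like polarizable continuum model of toluene are 19.7 kcal/mol for the propyl member and 18.6 kcal/mol for the 4-pyridyl member; the gap is 1.1 kcal/mol, and the lower barrier is the 4-pyridyl member's.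

Between the gas phase and the conductor-like model of toluene the two barriers move by +1.5 kcal/mol (the propyl member) and +1.6 kcal/mol (the 4-pyridyl member); with its sign, as the 4-pyridyl member's barrier less the propyl member's, the gap reads -1.2 kcal/mol and then -1.1 kcal/mol: a move of 0.1 kcal/mol.

Taking the counted pairs of the class together, 299 pairs of 216 reactions, the sizes of the moves have these medians: 1.4 kcal/mol for a barrier, 0.2 kcal/mol for a gap; for eight of ten gaps the move is 0.4 kcal/mol or less; of the 196 pairs whose gap is called in the gas phase, the order is kept in the conductor-like model of toluene by 181, turned round by none and too close to call for 15; this pair is one of those counted.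

As for a further pair of this class, carry the gap over from the gas phase to the conductor-like model of toluene unchanged and allow 0.4 kcal/mol, which covers eight cases of ten; a barrier by itself moves by 1.4 kcal/mol in the median, at least twice as far as a gap (0.2 kcal/mol); how true the continuum model is lies outside these numbers.

This pair's gap moves by 0.1 kcal/mol, within the 0.4 kcal/mol that eight of ten keep; the order of the two holds, with the 4-pyridyl member the lower in the gas phase as in the conductor-like model of toluene.

How often such an estimate holds was counted on some computed cases of the class; for further cases it may hold less often.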